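Bonds to account for in `CC(C)[C:2]#[N+:5][CH2-:8].CCC[C:1]#[N:4]>>CCC[C:1]1=[N:4][CH2:8][N:5]=[C:2]1C(C)C`: C2-C1 and C8-N4 are the two to make, and the drawing has none to break outright. As drawn, from left to right, this step is a 1,3-dipolar cycloaddition of a nitrile ylide to a cyano group. The ylide, `[CH2-:8][N+:5]#[C:2]C(C)C`, is a chain of three atoms: C2, N5 and C8 in a row. C2 carries an isopropyl group and is triple-bonded to N5, which holds the formal plus charge; C8 is a methylene end with the formal minus charge. The partner, `CCC[C:1]#[N:4]`, is butanenitrile: C1 carries a straight propyl group and is triple-bonded to N4. Each end of the ylide takes one atom of the cyano group: C2 joins C1, and C8 joins N4. New in `CCC[C:1]1=[N:4][CH2:8][N:5]=[C:2]1C(C)C` is a five-membered ring of C1, N4, C8, N5 and C2. Its two carbon-nitrogen double bonds replace the two triple bonds, and both formal charges are gone. C8 is now a methylene carbon between the two nitrogens, with the propyl group on C1 and the isopropyl group on C2. Geometries from B3LYP-D3(BJ)/def2-SVP; on them electronic energies in the gas phase, barriers from the separated molecules. At B3LYP-D3(BJ)/def2-SVP this step's barrier is 5.4 kcal/mol, at ωB97M-V/def2-TZVP 8.3 kcal/mol: a move by +2.9 kcal/mol. Computed alike, 34 steps of its class show a median move of +2.5 kcal/mol; between +1.9 kcal/mol and +3.0 kcal/mol fall eight of ten moves: this step lies inside that span. For a next step computed alike, put the ωB97M-V/def2-TZVP barrier at the B3LYP-D3(BJ)/def2-SVP barrier plus the class's median, allowance 0.6 kcal/mol: in the class itself that held for eight of ten or more of the steps. Before anything is added, this step's two barriers stand 2.9 kcal/mol apart; with the median added the sum reads 7.9 kcal/mol and misses by 0.4 kcal/mol: within the allowance. The 34 steps counted do not include this step.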